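What does the barrier of the step `[C@]1([C@H]([C@@H](O)[C@H](n2c3[n:6]cnc(c3c(c2)Cl)N)C1=C)O)(C)CO.C=C[CH2:3][Br:1]>>[C@@H]1(O)[C@](C(=C)[C@H]([C@@H]1O)n1c2[n+:6]([CH2:3]C=C)cnc(c2c(Cl)c1)N)(CO)C.[Br-:1]` amount to, and as which numbers can it correctly be quoted?

N6-C3 forms and C3-Br1 breaks. N6 is a ring nitrogen of the substrate: it is bonded to two ring carbons of the fused bicycle and bears no hydrogen. C3 is the methylene carbon of the allyl bromide, bonded to Br1 and to the vinyl group. In the product, N6 carries a formal positive charge and bonds to three carbons, and Br1 is a bromide anion with a formal negative charge. The change drawn is an SN2 attack on an alkyl halide by a pyridine-type nitrogen.

Two questions are open. How high does the saddle point stand in electronic energy, and what becomes of that number in free energy? To put numbers on both, energies are gas-phase electronic energy, measured from the separate molecules, if nothing else is said. Behind both geometries and energies stands OrbMol v2, a neural network potential. The step has a 28.3 kcal/mol barrier in electronic energy above the isolated molecules. The path was traced from one starting conformer.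

The next kind of energy on hand is free energy, with the low modes treated after Grimme. That treatment places each vibration between an oscillator and a free rotor, and the softer the vibration, the closer it comes to the rotor. On this footing the same saddle point carries a 42.3 kcal/mol barrier in free energy (Grimme's treatment of low modes, 1 atm and 298 K) above the separated molecules. The barrier measured from the separated molecules goes up by 14.0 kcal/mol when free energy is used instead of electronic energy.

From where is the barrier counted: from the isolated molecules, or from the minimum that the two partners form with each other? The second zero gives a 35.2 kcal/mol barrier in electronic energy above the complex of both partners. Counting from the complex of the two partners instead of the separated molecules adds 6.9 kcal/mol to the electronic barrier. For free energy, the same zero gives a 36.1 kcal/mol barrier in free energy above the complex of the two partners. The potential approximates ωB97M-V in def2-TZVPD.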